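On seeing `CO[B:8](OC)[CH2:3][C:1](C)=[O:4]>>CO[B:8](OC)[O:4][C:1](C)=[CH2:3]`, the forecaster pictured B8, C3, C1 and O4 in one cyclic arrangement. As drawn, from left to right, this step is a 1,3-shift of boron from carbon to oxygen in an alpha-boryl ketone. Read as any chemist reads a drawing, the left side has boron on the methylene carbon C3, which stands next to the ketone carbon C1. Two methoxy groups sit on B8, and C1 carries a methyl group besides its double bond to O4. On the right side, boron sits on O4 and keeps both methoxy groups, while C3 is the methylene end of a double bond to C1. So B8-O4 forms and B8-C3 breaks, while C1-O4 drops to a single bond and C3-C1 rises to a double bond.

The forecaster pictured boron as the electrophile, captured by the oxygen lone pair as its bond to carbon loosened. It reasoned that the electrons of the old boron-carbon bond would flow into the new carbon-carbon pi bond. The forecaster judged the two methoxy groups to matter most. It reasoned that their oxygen lone pairs would donate into the empty boron orbital, and that this would leave boron a weak Lewis acid. The first contact with the carbonyl oxygen should then be weak, and that should raise the barrier. The forecaster expected the trade of a boron-carbon bond for a boron-oxygen bond to make the step clearly downhill. The methyl group on C1 was thought to ease the step slightly. From all of this the forecaster inferred a figure for the barrier.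

At the transition state, B8-C3 should be stretched beyond a normal single bond, and B8-O4 should still be longer than a normal boron-oxygen bond. The forecaster assumed that boron would sit roughly symmetrically between carbon and oxygen. It argued that bond breaking and bond forming would be developed to a like degree. It concluded that the transition state would be central despite the downhill step.

Turning to the calculation, what follows is electronic energy at ωB97M-V/def2-TZVP on geometries from B3LYP-D3(BJ)/def2-SVP in the gas phase wherever nothing else is named, with each barrier counted from the reactant at its lowest located minimum. For this move of boron the calculation gives a barrier in electronic energy above the reactant at its lowest located minimum at ωB97M-V/def2-TZVP//B3LYP-D3(BJ)/def2-SVP in the gas phase that comes to 27.2 kcal/mol. The blind forecast of 22.0 kcal/mol for the barrier in electronic energy above the reactant at its lowest located minimum at ωB97M-V/def2-TZVP//B3LYP-D3(BJ)/def2-SVP in the gas phase was 5.2 kcal/mol too low. Between the two sides lies a reaction energy in electronic energy between the separate, relaxed molecules of the two sides at ωB97M-V/def2-TZVP//B3LYP-D3(BJ)/def2-SVP in the gas phase that comes to -10.2 kcal/mol. The path has a single stage.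

Now to the bond that boron leaves. The path starts from B8-C3 measuring 1.60 Å at the reactant end of the path and reaches B8-C3 measuring 1.88 Å at the transition state. The forecast of 1.97 Å for B8-C3 was 0.09 Å too long, which counts as a hit. On the oxygen side, the optimised structure has B8-O4 measuring 1.59 Å. The forecast of 1.82 Å for B8-O4 was 0.23 Å too long. The bond ends up with B8-O4 measuring 1.37 Å at the product end of the path.

Lengths are one way of looking at the saddle point, and electron counts are another. For those, the charges are IAO charges and the bond orders are of Wiberg's kind, in the IAO basis, at B3LYP-D3(BJ)/def2-SVP. The two bonds at boron show a B8-O4 bond order of 0.64 at the transition state and a B8-C3 bond order of 0.51. The carbon and oxygen frame shows a C3-C1 bond order of 1.33 and a C1-O4 bond order of 1.32. At boron the charge goes from 0.50 e on B8 at the reactant end of the path to 0.55 e on B8 at the transition state. At oxygen it goes from -0.42 e on O4 at the reactant end of the path to -0.40 e on O4 at the transition state, and at the methylene carbon from -0.46 e on C3 at the reactant end of the path to -0.45 e on C3 at the transition state.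

How far has the step come at its top? B8-O4 stands at 59% of its change in bond order, and B8-C3 stands at 45% of its change in bond order. The two forming and breaking bonds have made 52% of their change in bond order on average. The blind forecast that the transition state would be central holds: the saddle point is central.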